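`C/[CH:1]=[CH:4]/[CH:5]=[CH2:8].CN(C)C(=O)C[CH:9]=[O:6]`

Both reactions start from the same diene, `[CH2:8]=[CH:5]/[CH:4]=[CH:1]/C`, whose methyl group sits on C1 and whose other end, C8, is an unsubstituted methylene. The partner in each case is an aldehyde, with C9 as the carbonyl carbon and O6 as its oxygen: `CN(C)C(=O)CC=O` in the dimethylcarbamoyl member and `O=CCc1cccc(Cl)c1` in the 3-chlorophenyl member. The two reactions as drawn are `C/[CH:1]=[CH:4]/[CH:5]=[CH2:8].CN(C)C(=O)C[CH:9]=[O:6]>>CN(C)C(=O)C[C@H:9]1[C@H:1](C)[CH:4]=[CH:5][CH2:8][O:6]1` and `C/[CH:1]=[CH:4]/[CH:5]=[CH2:8].Clc1cccc(C[CH:9]=[O:6])c1>>C[C@@H:1]1[CH:4]=[CH:5][CH2:8][O:6][C@H:9]1Cc1cccc(Cl)c1`. Two new bonds form, C1-C9 and C8-O6, closing a six-membered ring that holds O6. C4-C5 rises to a double bond, while C1-C4, C5-C8 and C9-O6 each drop to a single bond.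

The one change lies outside these reacting atoms. A methylene hangs on C9, and that methylene carries either the dimethylcarbamoyl group or the 3-chlorophenyl ring. The varied group is bonded to no atom that gains a bond.

The forecaster reasoned that the electron-poor character of the aldehyde carbonyl would govern the approach of the diene. The 3-chlorophenyl ring was thought to activate the aldehyde only weakly through the saturated methylene. The second carbonyl of the dimethylcarbamoyl group was expected to pull harder through that same carbon and to lower the accepting orbital of the aldehyde. The forecaster expected the dimethylcarbamoyl member to have the lower barrier. The forecaster guessed the size of that gap as well.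

The setting, unless another is named: electronic energy, ωB97M-V/def2-TZVP//B3LYP-D3(BJ)/def2-SVP, the gas phase, with a barrier measured from the separated molecules. The blind forecast that the dimethylcarbamoyl member would have the lower barrier holds: the barrier in electronic energy above the separated molecules at ωB97M-V/def2-TZVP//B3LYP-D3(BJ)/def2-SVP in the gas phase for the dimethylcarbamoyl member, 24.7 kcal/mol, is lower than that for the 3-chlorophenyl member, 26.0 kcal/mol. On the size of the gap, the blind forecast of 1.5 kcal/mol for the gap by which the dimethylcarbamoyl member would lie below the other, both barriers taken in electronic energy above the separated molecules at ωB97M-V/def2-TZVP//B3LYP-D3(BJ)/def2-SVP in the gas phase, came out 0.2 kcal/mol too large, which counts as a hit. In the calculation, the barrier in electronic energy above the separated molecules at ωB97M-V/def2-TZVP//B3LYP-D3(BJ)/def2-SVP in the gas phase of the 3-chlorophenyl member lies 1.3 kcal/mol above that of the dimethylcarbamoyl member.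

Each member has an exo transition state in which the reacting atoms form a ring of six atoms. The varied group stands next to C9, and the questions go to C1-C9 and then to C8-O6, along with the charges on the reacting atoms. The charges are IAO charges and the bond orders are of Wiberg's kind, in the IAO basis, at B3LYP-D3(BJ)/def2-SVP. The two members are about the same in the mean share of their change in bond order that the two forming bonds have made, the charge on C1, the charge on C8, the charge on C9, the charge on O6 and the synchronicity, all at the transition state. The transition state is central in both members.

Where the step ends, the reaction energy in electronic energy between the separate, relaxed molecules of the two sides at ωB97M-V/def2-TZVP//B3LYP-D3(BJ)/def2-SVP in the gas phase for the dimethylcarbamoyl member, -27.3 kcal/mol, and that for the 3-chlorophenyl member, -27.2 kcal/mol, are about the same. For comparison, the barrier in electronic energy above the separated molecules at B3LYP-D3(BJ)/def2-SVP in the gas phase for the 3-chlorophenyl member, 19.5 kcal/mol, is higher than that for the dimethylcarbamoyl member, 18.1 kcal/mol.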